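I read the drawing: `O(C)Cc1c2-c3c(Cc2cnc1C(OCC)=O)ccc([c:3]3)OC[CH:8]=[CH2:2]>>n1cc2c(c(COC)c1C(=O)OCC)-c1c(C2)ccc2OC[C@@H:8]([c:3]12)[CH2:2]`. C3 is a ring carbon with no hydrogen, and it carries the radical. One neighbour of C3 bears the allyloxy oxygen. The other neighbour bears the bond to the pyridine ring, and that ring holds the ester group and the methoxymethyl group. C8 is the inner alkene carbon, joined to the methylene next to the oxygen. C2 is the terminal methylene of the alkene.

Now the bonds. The one that has to form is C8-C3. No bond breaks as drawn. C2-C8 turns into a single bond, and in the product C2 is a methylene end bearing the radical. This is a five-membered ring closure by an aryl radical on an allyl group.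

I have two questions. How close are C8 and C3 at the saddle point? How much has C2-C8 changed there? I take the reactant as my reference, and it has a C2-C8 distance of 1.32 Å at the path's reactant end. The optimised transition state has a C8-C3 separation of 2.27 Å at the transition state and C2-C8 measuring 1.35 Å in the transition structure. I set the product beside them, with a C8-C3 length of 1.52 Å in the path's last minimum and C2-C8 measuring 1.49 Å at the path's product end.

That settles the geometry. How large is the barrier? Now the energies: the zero is the path's first minimum, with gas-phase free energy (low modes treated after Grimme, at 298 K and 1 atm). The origin of both energies and geometries is the neural network potential OrbMol v2. For this step the calculation gives a barrier of 6.0 kcal/mol. And the balance of the step? I write down a -26.1 kcal/mol reaction energy from the first minimum to the last. The barrier rests on a single starting conformer. The potential stands in for ωB97M-V/def2-TZVPD.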